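Bonds to make and break in `C[C:2]([CH3:3])=[CH:6]/[C:8](C)=[N:1]/c1ccco1>>C[C:2](=[CH2:3])/[CH:6]=[C:8](/C)[NH:1]c1ccco1`: H3-N1 has to be made, H3-C3 has to be broken. As drawn, from left to right, this step is a [1,5] sigmatropic shift of hydrogen from a methyl group, cis to the imine carbon and facing the lone pair of nitrogen, to the nitrogen of a 1-azadiene, giving a dienamine. The reactant is an imine: N1 is double-bonded to C8, C8 is joined by a single bond to C6, and C6 is double-bonded to C2. C2 carries two methyl groups; C3 is the carbon of one of them, with H3 among its three hydrogens. C6 has one hydrogen, and C8 has a methyl group of its own. N1 has no hydrogen in the reactant. Its substituent is a furan ring of five atoms, four carbons and one oxygen, attached through the ring carbon next to that oxygen. In the product, N1 bears the former H3, C8 and the furan ring. C3-C2 rises to a double bond, and C3 is now a methylene end. C6-C8 rises to a double bond. C2-C6 drops to a single bond, and C8-N1 drops to a single bond. Gas phase, electronic energies, barriers from the reactant at its lowest located minimum; the geometries come from B3LYP-D3(BJ)/def2-SVP. The barrier of this step: 27.7 kcal/mol at B3LYP/def2-SVP; 27.2 kcal/mol at B3LYP-D3(BJ)/def2-SVP; the move, -0.5 kcal/mol. The class's own record, 193 steps computed alike: a median move of -0.7 kcal/mol, eight of ten from -1.4 kcal/mol to -0.4 kcal/mol: this step lies inside that span. The class's median added to the barrier at B3LYP/def2-SVP estimates the barrier at B3LYP-D3(BJ)/def2-SVP for a next step computed alike, 0.7 kcal/mol being the allowance: for eight of ten or more of the counted steps the allowance was enough. Left as it stands, this step's 27.7 kcal/mol at B3LYP/def2-SVP lies 0.5 kcal/mol from its barrier at B3LYP-D3(BJ)/def2-SVP; counting the median in, the sum is 27.0 kcal/mol, the distance 0.2 kcal/mol: within the allowance. None of the 193 steps counted is this step.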